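`C=N[C:5](=[O:2])[CH:6](O)[C:7](=C)C`

Two bonds have to be made in this step, C5-C7 and C6-O2, and one, C6-C7, has to be broken. In the reactant `C=N[C:5](=[O:2])[CH:6](O)[C:7](=C)C` the carbonyl carbon C5 carries the imine nitrogen and is joined to C6, the carbon that bears the hydroxyl group and the isopropenyl carbon C7. In the product `C=N[C:5]1([C:7](=C)C)[O:2][CH:6]1O` the isopropenyl group stands on C5, and O2 bridges C5 and C6, so that a three-membered ring of C5, O2 and C6 is closed; C5-O2 drops to a single bond. The isopropenyl group thus passes from one carbon to its neighbour while the carbonyl oxygen goes the opposite way. At the saddle point the reacting atoms C5, O2, C6 and C7 form a ring of four atoms.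

The saddle point and the minima on both sides of it were optimised at B3LYP-D3(BJ)/def2-SVP in the gas phase; every other level enters as a single point on those structures. How high is the barrier of such a shift, and how does the number depend on the level that is named with it? A convention is needed at this point: unless something else is named, an energy here is an electronic energy at B3LYP-D3(BJ)/def2-SVP in the gas phase, and a barrier is counted from the minimum at the reactant end of the path. For the geometry's own level the calculation finds a 68.3 kcal/mol barrier in electronic energy above the minimum at the reactant end of the path at B3LYP-D3(BJ)/def2-SVP in the gas phase, and the product side lies at a 20.2 kcal/mol reaction energy in electronic energy between the minima at the two ends of the path at B3LYP-D3(BJ)/def2-SVP in the gas phase.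

What does the dispersion term contribute? With that term left out, the result is a 68.7 kcal/mol barrier in electronic energy above the minimum at the reactant end of the path at B3LYP/def2-SVP//B3LYP-D3(BJ)/def2-SVP in the gas phase. At B3LYP-D3(BJ)/def2-SVP, in electronic energy, the D3(BJ) dispersion term moves the barrier, counted from the minimum at the reactant end of the path, by 0.4 kcal/mol, which counts as about the same. The corresponding energy of reaction is a 19.6 kcal/mol reaction energy in electronic energy between the minima at the two ends of the path at B3LYP/def2-SVP//B3LYP-D3(BJ)/def2-SVP in the gas phase.

Next come the two levels with the triple-zeta basis set. The first of them yields a 67.9 kcal/mol barrier in electronic energy above the minimum at the reactant end of the path at M06-2X/def2-TZVP//B3LYP-D3(BJ)/def2-SVP in the gas phase, beside a 15.9 kcal/mol reaction energy in electronic energy between the minima at the two ends of the path at M06-2X/def2-TZVP//B3LYP-D3(BJ)/def2-SVP in the gas phase. As for the shift, set against B3LYP-D3(BJ)/def2-SVP, M06-2X/def2-TZVP//B3LYP-D3(BJ)/def2-SVP moves the barrier, counted from the minimum at the reactant end of the path, by 0.4 kcal/mol, which counts as about the same, both in electronic energy in the gas phase. The remaining level returns a 67.9 kcal/mol barrier in electronic energy above the minimum at the reactant end of the path at ωB97M-V/def2-TZVP//B3LYP-D3(BJ)/def2-SVP in the gas phase, with an 18.1 kcal/mol reaction energy in electronic energy between the minima at the two ends of the path at ωB97M-V/def2-TZVP//B3LYP-D3(BJ)/def2-SVP in the gas phase. Here, set against B3LYP-D3(BJ)/def2-SVP, ωB97M-V/def2-TZVP//B3LYP-D3(BJ)/def2-SVP moves the barrier, counted from the minimum at the reactant end of the path, by 0.4 kcal/mol, which counts as about the same, both in electronic energy in the gas phase.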